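Which bonds change when this caged ketone meets an iridium hydride? Here is the step: `CN(Cc1ccccc1)[C@H]1[C@H]2[C@@H]3C[C@H]4[C@H]5[C@@H]3[C@@H]1[C@H]5[C:5](=[O:1])[C@H]42.[IrH+:3]<-1<-2<-3<-45(<-[c]6([c]4([c]1(C)[c-]3(C)[c]62C)C)C)<-[NH:6](C)CC[O:2]5>>CN(Cc1ccccc1)[C@H]1[C@H]2[C@@H]3C[C@H]4[C@H]5[C@@H]3[C@@H]1[C@H]5[C@@H:5]([OH:1])[C@H]42.[Ir+:3]<-1<-2<-3<-45(<-[c]6(C)[c]4([c]1(C)[c]2([c-]36C)C)C)[O:2]CC[N:6]5C`. By the drawing, C5-H3 and O1-H6 form while Ir3-H3 and N6-H6 break. What happens here is the reduction of a carbonyl group by an iridium hydride and the amine bound beside it. What sits on the metal? The ligands of Ir3 at the start include pentamethylcyclopentadienyl and an amino alkoxide. Read the drawing atom by atom and you find that Ir3 also holds the hydride H3, while N6 carries the proton H6, a methyl group and the ethylene chain that runs to O2. Now look across at the ketone, where C5 belongs to a polycyclic carbon cage and a benzyl methyl amine hangs from the carbon that faces C5 across the mouth of that cage. The origin of both energies and geometries is a neural network potential, OrbMol v2. The whole is neutral, as the charges drawn on the metal and on its ring cancel. At the start and at the end the two molecules form one complex.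

The forecaster had the drawing, the kind of step, the method and a note on the starting form, and no number. The forecaster reasoned that the methylated ring and the anionic oxygen O2 both pushed density onto iridium, which made H3 strongly hydridic, and that the lone pairs of O2 further favoured hydride release by destabilising the filled metal orbitals. It took H6 to be moderately acidic and well placed beside H3, with the carbonyl docking through a hydrogen bond to O1 that already lowered the energy reference somewhat in the starting minimum. The compressed ring angles at C5 seemed to favour the change towards tetrahedral geometry, which made the carbonyl fairly electrophilic and promised some strain relief. Against this, it judged that the flanking hydrogens of the cage crowded the approach to the methylated ring, and that the pendant amine added some steric cost. The forecaster pictured a concerted, asynchronous outer-sphere saddle, with hydride transfer leading and proton transfer lagging, because O1 gained charge only as H3 moved. It judged the gas-phase barrier modest, with the hydrogen bond partly lost and the amido lone pair stabilising the product only gradually. It also wanted the new bond from C5 to H3 well formed but still long at the saddle, and the bond from Ir3 to H3 stretched only modestly, as metal-hydride bonds lengthen little until the hydrogen has largely departed.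

Where does the hydride go? Ir3-H3 is 1.59 Å before the step and 1.88 Å in the transition structure. C5-H3 is 1.23 Å at the transition state and 1.10 Å after the step. The angle Ir3-H3-C5 is 154° at the saddle point. How did the forecast do on that hydrogen? For Ir3-H3 at the transition state the forecast came to 1.72 Å, 0.16 Å too short. On C5-H3 in the transition state the forecaster said 1.55 Å, which is 0.32 Å too long. What of the proton? N6-H6 goes from 1.02 Å before the step to 1.18 Å at the saddle point. O1-H6 is 0.98 Å after the step. No length is given for O1-H6 at the saddle point, where the method is less sure. At the transition state the hydride lies nearer to carbon than to the metal but still bridges both, and the proton is on the move. And the heavy atoms around them? O1-C5 is 1.21 Å before the step, 1.33 Å in the transition state and 1.41 Å after the step. Ir3-N6 goes from 2.15 Å through 2.10 Å at the saddle to 1.96 Å. Before the step Ir3-O2 is 2.07 Å, at the saddle point 2.01 Å, after the step 1.97 Å.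

Now turn to the energies. OrbMol v2 approximates ωB97M-V/def2-TZVPD, and a small network taught at this level on similar steps corrected its electronic energies. The electronic energies hold no zero-point energy, and a hydrogen moves in this step. Values are gas-phase electronic energy, measured from the first minimum. The step has a barrier that comes to 17.2 kcal/mol. The start is one located arrangement of the partners, in one conformer, which need not be the lowest. And the forecast of that height? The forecast of 11.0 kcal/mol for the barrier came out 6.2 kcal/mol too low. Where does the step finish? The end minus the start comes to 0.1 kcal/mol, and the two count as level. The remaining steps of the cycle were left out.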